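The bond to make in `C[S@:5](=[O:3])[CH2:9]/[CH:8]=[CH:2]/c1ccccn1>>C[S:5][O:3][C@H:2](c1ccccn1)[CH:8]=[CH2:9]` is C2-O3, and the bond to break is C9-S5. As drawn, from left to right, this step is a [2,3]-sigmatropic rearrangement of an allylic sulfoxide or selenoxide (the Mislow-Evans type).

The reactant is a sulfoxide with a stereocentre at sulfur. S5 carries a methyl group, the oxygen O3 on a double bond, and the methylene carbon C9. From C9 the chain runs to C8, and C8 is joined to C2 by a double bond drawn trans. C8 and C2 each carry one hydrogen. C2 also carries a pyridine ring, attached through the ring carbon next to the ring nitrogen. The chain O3, S5, C9, C8, C2 links the two atoms that have to meet, and the new carbon-oxygen bond joins its two ends. At the saddle point these reacting atoms form a ring of five atoms.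

Three further bonds change their order. C8-C9 rises to a double bond. C2-C8 drops to a single bond. S5-O3 drops to a single bond. The methyl group on S5 and the pyridine ring on C2 stay where they are drawn.

The product is a sulfenate ester with a new terminal alkene, C8 and C9, whose methylene end is C9. C2 now bears O3 and is the stereocentre of the product, and S5 holds just two single bonds, one to O3 and one to the methyl group.

Geometries from B3LYP-D3(BJ)/def2-SVP; on them electronic energies in the gas phase, barriers from the reactant at its lowest located minimum. The barrier of this step: 25.5 kcal/mol at M06-2X/def2-TZVP; 25.8 kcal/mol at ωB97M-V/def2-TZVP; the move, +0.3 kcal/mol. In its class, 99 steps computed alike, the same change comes to +0.4 kcal/mol in the median and to between -0.2 kcal/mol and +1.0 kcal/mol in eight of ten: this step lies inside that span. A small median move, +0.4 kcal/mol: what counts on a next step of this class computed alike is the allowance, 0.6 kcal/mol around the barrier at M06-2X/def2-TZVP with the median added: it held in eight of ten or more of these steps. For this step too the sum came within the allowance: 25.9 kcal/mol, 0.1 kcal/mol from its barrier at ωB97M-V/def2-TZVP; with nothing added the two barriers lie 0.3 kcal/mol apart; this step is one of the 99 steps counted.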